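The bonds to be made and broken can be read from the drawing, `C/[N:5]=[N+:6](\C)[N-:2]c1ccc(F)cc1.FC(F)(F)[C:7]#[CH:8]>>C[N:5]1[N:6](C)[N:2](c2ccc(F)cc2)[CH:8]=[C:7]1C(F)(F)F`: N5-C7 and N2-C8 have to be made, and no pair of bonded atoms is drawn apart on the product side.

The step drawn here, read from left to right, is a 1,3-dipolar cycloaddition of an azimine to an alkyne.

What is the molecule on the left? It is an open chain of three nitrogens, N5, N6 and N2, with a ring attached at one end. N5 carries a methyl group and is joined to N6 by a double bond. N6 carries the second methyl group and the formal positive charge. N2 is joined to N6 by a single bond and carries the formal negative charge and a para-fluorophenyl ring.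

What is its reaction partner? It is a small alkyne in which C7 and C8 share a triple bond. C7 carries the trifluoromethyl group, and C8 carries one hydrogen.

What stands on the right? One molecule stands there, with a ring of five atoms: N5, N6, N2, C8 and C7, in that order round the ring. No nitrogen in it bears a formal charge.

What happens to the multiple bonds? N5-N6 drops to a single bond. C7-C8, triple on the left, is drawn double on the right.

Which groups end up side by side? N5-C7 joins the nitrogen with the methyl group to the carbon with the trifluoromethyl group. N2-C8 joins the nitrogen with the para-fluorophenyl ring to the carbon with the hydrogen.

One set of geometries, optimised at B3LYP-D3(BJ)/def2-SVP, serves both levels; by reaction energy is meant the difference between the separate, relaxed molecules of the two sides; all energies are electronic energies in the gas phase.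

For this step the calculation gives a reaction energy of -60.0 kcal/mol at M06-2X/def2-TZVP and of -62.7 kcal/mol at ωB97M-V/def2-TZVP: a shift of -2.7 kcal/mol.

Within the class, over 413 counted steps, the median shift is -2.8 kcal/mol, with eight of ten between -3.7 kcal/mol and -1.8 kcal/mol; among those counted, this step lies inside that span.

With a further step of this class in hand, the class's rule gives its reaction energy at ωB97M-V/def2-TZVP as the one at M06-2X/def2-TZVP less 2.8 kcal/mol, allowing 1.0 kcal/mol (how far the span above reaches from its median); that margin is on the change of level alone.

Applied to this step, the rule turns -60.0 kcal/mol into -62.8 kcal/mol (less 2.8 kcal/mol), against -62.7 kcal/mol at ωB97M-V/def2-TZVP; the difference, 0.1 kcal/mol, is inside the margin.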